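As drawn, the reaction is `Clc1ccc([C:2]#[N+:5][S-:1])cc1.OC[C:7]#[CH:8]>>OC[c:7]1[s:1][n:5][c:2](-c2ccc(Cl)cc2)[cH:8]1`. On one side stands `[S-:1][N+:5]#[C:2]c1ccc(Cl)cc1`, with the chlorophenyl ring on C2 and the sulfur S1 at the end of the chain through N5. On the other side stands `[CH:8]#[C:7]CO`, with a hydroxymethyl group on C7 and a hydrogen on C8. The second member swaps that group for methyl, giving `[CH:8]#[C:7]C`, and the rest of the drawing stays put. Two bonds form, S1-C7 and C2-C8, to give `OC[c:7]1[cH:8][c:2](-c2ccc(Cl)cc2)[n:5][s:1]1`. The changed group sits directly on C7, an atom that gains a bond.

From the structures alone, the forecaster expected the electronic difference between the two groups to be slight. It reasoned that the oxygen would pull weakly on the alkyne and make it a marginally better partner for the sulfur end. It expected the bigger effect to come from the hydroxyl group itself. The hydroxyl hydrogen could reach S1 or N5 as the bonds start to form, and that weak contact should stabilise the transition state. A methyl group would offer no such contact. The forecaster concluded that the hydroxymethyl member would have the lower barrier, and it guessed a size for the gap.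

Barriers are counted from the separated molecules; unless something else is named they are given in electronic energy, in the gas phase, at ωB97M-V/def2-TZVP//B3LYP-D3(BJ)/def2-SVP. The blind forecast that the hydroxymethyl member would have the lower barrier holds: the barrier in electronic energy above the separated molecules at ωB97M-V/def2-TZVP//B3LYP-D3(BJ)/def2-SVP in the gas phase for the methyl member, 11.9 kcal/mol, is higher than that for the hydroxymethyl member, 9.3 kcal/mol. Concerning the size of the gap, the blind forecast of 1.5 kcal/mol for the gap by which the hydroxymethyl member would lie below the other, both barriers taken in electronic energy above the separated molecules at ωB97M-V/def2-TZVP//B3LYP-D3(BJ)/def2-SVP in the gas phase, came out 1.1 kcal/mol too small, which counts as a hit. For the swap on C7, the barrier in electronic energy above the separated molecules at ωB97M-V/def2-TZVP//B3LYP-D3(BJ)/def2-SVP in the gas phase of the hydroxymethyl member lies 2.6 kcal/mol below that of the methyl member.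

Now to the transition states, taken bond by bond. The changed group stands on C7, and the bond to ask about next is S1-C7. At that bond, S1-C7 at the transition state of the methyl member, 2.84 Å, is longer than that bond at the transition state of the hydroxymethyl member, 2.80 Å. Then comes the terminal carbon C8 and its partner C2. The optimised structures have C2-C8 at 2.27 Å and S1-C7 at 2.80 Å at the transition state of the hydroxymethyl member, beside C2-C8 at 2.25 Å and S1-C7 at 2.84 Å at the transition state of the methyl member. Bond orders are Wiberg bond orders in the IAO basis, at B3LYP-D3(BJ)/def2-SVP. With that settled, how far have the two forming bonds come, and how evenly? The two members are about the same in the C2-C8 distance, the mean share of their change in bond order that the two forming bonds have made and the synchronicity, all at the transition state. On the position along the path, the transition state is early in both members.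

Where the step ends, the calculation finds that the reaction energy in electronic energy between the separate, relaxed molecules of the two sides at ωB97M-V/def2-TZVP//B3LYP-D3(BJ)/def2-SVP in the gas phase for the hydroxymethyl member, -88.0 kcal/mol, is lower than that for the methyl member, -86.2 kcal/mol. A second pair of barriers stands beside these, and the barrier in electronic energy above the separated molecules at B3LYP-D3(BJ)/def2-SVP in the gas phase for the methyl member, 7.8 kcal/mol, is higher than that for the hydroxymethyl member, 5.2 kcal/mol.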